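The step under discussion is drawn as `C/[CH:5]=[CH:6]/[CH2:7][O:9]/[CH:8]=[CH:2]\c1ccc(C#N)cc1>>C[C@@H:5]([CH:6]=[CH2:7])[C@H:2](c1ccc(C#N)cc1)[CH:8]=[O:9]`. Reading along the chain, C2 carries a para-cyanophenyl ring and is double-bonded to C8, C8 is bonded to O9, O9 is bonded to the methylene carbon C7, and C7 is bonded to C6, which is double-bonded to C5, the carbon that bears the methyl group. As drawn, from left to right, this step is a Claisen-type [3,3]-sigmatropic rearrangement of an allyl vinyl or allyl aryl ether, sulfide or amine. In the drawn product the C2-C5 bond forms and the O9-C7 bond breaks, while C8-O9 and C7-C6 each rise to a double bond and C2-C8 and C6-C5 each drop to a single bond. The computed saddle point holds C2, C8, O9, C7, C6 and C5 in a ring of six atoms with the chair shape.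

From these structures one would expect the conversion of an enol ether into an aldehyde to supply the driving force. The forecaster reasoned that this gain should be reduced by the lost conjugation of the aryl ring and by the two adjacent stereocentres. The forecaster concluded that the step should still run downhill. The barrier was expected to start from that of the parent rearrangement. The forecaster reasoned that the aryl ring on C2 should stabilise partly developed radical character there. The cyano group was expected to help with this. The forecaster argued that the cis placing of ring and oxygen across the C2-C8 double bond should also ease the climb. The forecaster concluded that the barrier should lie below the parent value.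

How high, then, is the saddle point? Unless something else is named, an energy here is an electronic energy at ωB97M-V/def2-TZVP on geometries from B3LYP-D3(BJ)/def2-SVP in the gas phase and a barrier is counted from the reactant at its lowest located minimum. The calculation arrives at a barrier that comes to 30.5 kcal/mol above the reactant at its lowest located minimum, in electronic energy at ωB97M-V/def2-TZVP//B3LYP-D3(BJ)/def2-SVP in the gas phase. Concerning the height of this saddle point, the blind forecast of 27.0 kcal/mol for the barrier in electronic energy above the reactant at its lowest located minimum at ωB97M-V/def2-TZVP//B3LYP-D3(BJ)/def2-SVP in the gas phase was 3.5 kcal/mol too low.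

What do other levels make of the same structures? Level after level on the same structures (the saddle point and the minima on both sides, from B3LYP-D3(BJ)/def2-SVP), the barrier in electronic energy above the reactant at its lowest located minimum in the gas phase reads 23.9 kcal/mol at B3LYP-D3(BJ)/def2-SVP, 27.9 kcal/mol at PBE0-D3(BJ)/def2-SVP, 31.3 kcal/mol at ωB97X-D/def2-SVP and 30.5 kcal/mol at ωB97M-V/def2-TZVP. Two of these readings can also be stated as shifts. For the first of the two, with B3LYP-D3(BJ)/def2-SVP as the reference, PBE0-D3(BJ)/def2-SVP//B3LYP-D3(BJ)/def2-SVP gives a barrier, counted from the reactant at its lowest located minimum, that is 4.0 kcal/mol higher, in electronic energy in the gas phase. For the second, with B3LYP-D3(BJ)/def2-SVP as the reference, ωB97X-D/def2-SVP//B3LYP-D3(BJ)/def2-SVP gives a barrier, counted from the reactant at its lowest located minimum, that is 7.4 kcal/mol higher, in electronic energy in the gas phase.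

The path carries a reaction energy of -11.4 kcal/mol between the minima at the two ends of the path, in electronic energy at ωB97M-V/def2-TZVP//B3LYP-D3(BJ)/def2-SVP in the gas phase. The same path has a reaction energy of -7.9 kcal/mol between the minima at the two ends of the path, in electronic energy at B3LYP-D3(BJ)/def2-SVP in the gas phase. The step shows a reaction energy of -11.9 kcal/mol between the reactant and the product, each at its lowest located minimum, in electronic energy at ωB97M-V/def2-TZVP//B3LYP-D3(BJ)/def2-SVP in the gas phase. The blind forecast of -14.0 kcal/mol for the reaction energy in electronic energy between the reactant and the product, each at its lowest located minimum at ωB97M-V/def2-TZVP//B3LYP-D3(BJ)/def2-SVP in the gas phase was 2.1 kcal/mol too low.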